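`N#CC[C:1]1=[CH:5][CH:7]=[CH:3][C@@H:4]1[SiH3:9]`

A: Once the silyl group lets go of C4 in `N#CC[C:1]1=[CH:5][CH:7]=[CH:3][C@@H:4]1[SiH3:9]`, does it land on C3 or on C1?

B: Walk me round the ring.

A: The ring holds five carbons. C4 carries the silyl group and a hydrogen, and its two ring neighbours are C3 and C1. C3 carries a hydrogen, C1 carries the cyanomethyl group, and the double bonds are C1-C5 and C7-C3.

B: Then give me the fork.

A: Path 1 is the shift to C3: `N#CC[C:1]1=[CH:5][CH:7]=[CH:3][C@@H:4]1[SiH3:9]>>N#CC[C:1]1=[CH:4][C@@H:3]([SiH3:9])[CH:7]=[CH:5]1`. Si9-C3 forms and Si9-C4 breaks. C4-C1 rises to a double bond, C7-C5 rises to a double bond, C3-C7 drops to a single bond and C5-C1 drops to a single bond.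

B: And the other branch?

A: Path 2 is the shift to C1: `N#CC[C:1]1=[CH:5][CH:7]=[CH:3][C@H:4]1[SiH3:9]>>N#CC[C@:1]1([SiH3:9])[CH:5]=[CH:7][CH:3]=[CH:4]1`. The reactant is drawn here as the mirror image of that on the first branch, but either enantiomer can take either path. Si9-C1 forms and Si9-C4 breaks. C4-C3 rises to a double bond, C5-C7 rises to a double bond, C1-C5 drops to a single bond and C7-C3 drops to a single bond.

B: Does either shift touch the cyano group?

A: The cyano group and its methylene carbon stay as drawn on both sides. All the changes lie in the ring and at silicon, and on each path silicon moves from C4 to a carbon directly bonded to it.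

B: Two questions stay open, then. How high is each barrier, and what tells the two transition states apart? Begin with the geometry: where is silicon at each saddle point?

A: For all that comes, bond orders are Wiberg bond orders in the IAO basis and charges are IAO charges, at B3LYP-D3(BJ)/def2-SVP. The optimised structure on the first branch shows lengths of 2.16 Å for Si9-C3 and 2.17 Å for Si9-C4 at the transition state of path 1. Its rival shows lengths of 2.17 Å for Si9-C1 and 2.18 Å for Si9-C4 at the transition state of path 2.

B: Where does that put them along the way?

A: The transition state is central in both paths.

B: How high are those two points?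

A: Energies now: the level is ωB97M-V/def2-TZVP//B3LYP-D3(BJ)/def2-SVP in the gas phase and the energies are given in electronic energy, unless something else is named; a barrier is counted from the reactant at its lowest located minimum. In the calculation, the barrier in electronic energy above the reactant at its lowest located minimum at ωB97M-V/def2-TZVP//B3LYP-D3(BJ)/def2-SVP in the gas phase on path 2, 13.8 kcal/mol, and that on path 1, 13.0 kcal/mol, are about the same.

B: Is there a gap to speak of?

A: The barrier in electronic energy above the reactant at its lowest located minimum at ωB97M-V/def2-TZVP//B3LYP-D3(BJ)/def2-SVP in the gas phase of path 1 and that of path 2 lie 0.8 kcal/mol apart, which counts as about the same.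

B: And the verdict?

A: On these barriers, path 1 and path 2 lie too close to name a winner.

B: What do the two saddle points share?

A: The two paths are about the same in the Si9-C4 distance, the charge on Si9 and the charge on C4, all at the transition state.

B: Then look at the carbon that receives silicon. What does it carry on each branch?

A: C3 carries a hydrogen and C1 carries the cyanomethyl group. The calculation assigns the receiving carbon a charge of -0.24 e on C3 at the transition state of path 1, beside a charge of -0.10 e on C1 at the transition state of path 2.

B: What about the two products?

A: The drawn products differ in where the groups end up. C3 and C1 hold the silyl group and the cyanomethyl group apart in one, and C1 holds both in the other, with four single bonds. For these two molecules, the reaction energy in electronic energy between the separate, relaxed molecules of the two sides at ωB97M-V/def2-TZVP//B3LYP-D3(BJ)/def2-SVP in the gas phase on path 1, -0.5 kcal/mol, is lower than that on path 2, 3.1 kcal/mol.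

B: One last probe: what do the barriers look like with the method that gave the geometries?

A: There, the barrier in electronic energy above the reactant at its lowest located minimum at B3LYP-D3(BJ)/def2-SVP in the gas phase on path 2, 15.4 kcal/mol, and that on path 1, 14.4 kcal/mol, are about the same.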